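`O=C(C(F)(F)F)[C:4]#[N+:2][S-:9].C1C[C:1](=[O:8])C1`

Notes to self on this step. Bonds to make: C4-C1 and S9-O8, in `O=C(C(F)(F)F)[C:4]#[N+:2][S-:9].C1C[C:1](=[O:8])C1>>O=C(C(F)(F)F)[C:4]1=[N:2][S:9][O:8][C:1]12CCC2`. As drawn, from left to right, this step is a 1,3-dipolar cycloaddition of a nitrile sulfide to a carbonyl group. This way round is one of two ways in which these two partners could add; calculation alone does not settle which way such partners take in an experiment.

Reading the drawing, partner by partner. The left partner is `O=C([C:4]#[N+:2][S-:9])C(F)(F)F`: a carbonyl group bearing a trifluoromethyl group is attached to C4, C4 is triply bonded to N2, and N2 carries S9. N2 has the formal plus charge and S9 the formal minus charge. The right partner is `[O:8]=[C:1]1CCC1`, a four-membered ring carrying a carbonyl group. Its carbonyl carbon is C1 and its oxygen is O8.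

Now the other side. The product `O=C([C:4]1=[N:2][S:9][O:8][C:1]12CCC2)C(F)(F)F` has a five-membered ring and a four-membered ring that share one carbon. That shared carbon is C1. Going round the new ring, the atoms are C1, C4, N2, S9 and O8. On the left, S9 is bonded to N2 alone; on the right it has N2 and O8. C4 keeps N2 and its carbonyl carbon and gains C1. C1-O8 drops to a single bond. C4-N2 is drawn triple on the left and double on the right. The formal charges are gone on the right. The carbonyl group on C4 and its trifluoromethyl group come through as drawn.

On to the path. For all of it, energies are given in electronic energy at B3LYP-D3(BJ)/def2-SVP in the gas phase and a barrier is counted from the complex of the two partners, unless something else is named. Bond orders are Wiberg bond orders in the IAO basis.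

Where does the transition state lie? The transition state comes at 40% of the stretch of the path in which the bonds change. The atoms to look at there are C4 with C1, and S9 with O8. 40% into the stretch of the path in which the bonds change, the electronic energy at B3LYP-D3(BJ)/def2-SVP in the gas phase stands at 21.7 kcal/mol above the complex of the two partners; C4-C1 is 1.97 Å long (bond order 0.42), S9-O8 is 2.51 Å long (0.23).

How high is the climb? The calculation gives a barrier that comes to 21.7 kcal/mol in electronic energy above the complex of the two partners at B3LYP-D3(BJ)/def2-SVP in the gas phase. Right beside it stands a barrier that comes to 23.9 kcal/mol in electronic energy above the complex of the two partners at ωB97M-V/def2-TZVP//B3LYP-D3(BJ)/def2-SVP in the gas phase.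

How far have the bond changes come at this saddle point? Judged by how far the bond changes have come at the transition state, 35% on average (under 40% early, over 60% late), the transition state is early; the per cent of the stretch says where it lies on the way, which is another measure.

Further along the path, back to the same two pairs, C4 with C1 and S9 with O8. 77% into the stretch of the path in which the bonds change, the electronic energy at B3LYP-D3(BJ)/def2-SVP in the gas phase stands at 8.7 kcal/mol above the complex of the two partners; C4-C1 is 1.58 Å long (bond order 0.89), S9-O8 is 2.19 Å long (0.62). At 77% of that stretch the path is not yet at its end: the energy there lies 20.5 kcal/mol above the minimum at the product end of the path. The step comes out with a reaction energy of -11.8 kcal/mol in electronic energy between the minima at the two ends of the path at B3LYP-D3(BJ)/def2-SVP in the gas phase. On the same geometries the more reliable ωB97M-V/def2-TZVP gives this step a reaction energy of -26.3 kcal/mol.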